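Before any number, I read the drawing: `C1C[N+:3]([O-:7])=[CH:6]C1.CC[N:1]=[C:8]=S>>CC[N:1]1[C@H:6]2CCC[N:3]2[O:7][C:8]1=S`. In the five-membered ring of `[O-:7][N+:3]1=[CH:6]CCC1`, O7 sits on N3 and carries the negative charge, N3 carries the positive one, and C6 is the ring carbon double-bonded to N3, with one hydrogen on it. In `CC[N:1]=[C:8]=S`, N1 bears the ethyl group and is double-bonded to C8, and C8 also holds the sulfur by a double bond. Two bonds form, C6-N1 and O7-C8, and a new ring of five atoms closes on the old one through N1, C6, N3, O7 and C8. C6-N3 drops to a single bond, and so does N1-C8, while the carbon-sulfur double bond stays as drawn in `CCN1C(=S)ON2CCC[C@@H]21`.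

The step drawn here, read from left to right, is a 1,3-dipolar cycloaddition of a nitrone to an isothiocyanate. This way round at the carbon-nitrogen double bond is one of several ways in which these two partners could add: at either double bond of the isothiocyanate group, and either way round at each; calculation alone does not settle which way such partners take in an experiment.

The saddle point on this path is exo, its reacting atoms in a ring of five. How high is the climb to it, and how many different numbers can that one saddle point carry? A chemist quoting a barrier has to say which one is meant. Here, barriers are counted from the separated molecules; unless something else is named they are given in electronic energy, in the gas phase, at ωB97M-V/def2-TZVP//B3LYP-D3(BJ)/def2-SVP. On that footing, the calculation places the step at a 9.3 kcal/mol barrier above the separated molecules, in electronic energy at ωB97M-V/def2-TZVP//B3LYP-D3(BJ)/def2-SVP in the gas phase.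

Now take the kinds of energy in turn. The zero-point term brings us to a 10.6 kcal/mol barrier above the separated molecules, in electronic energy with zero-point energy at ωB97M-V/def2-TZVP//B3LYP-D3(BJ)/def2-SVP in the gas phase.

The enthalpy of activation is the heat content of the saddle point minus that of the separated molecules, taken at constant pressure. For this step, the next figure is a 9.9 kcal/mol barrier above the separated molecules, in enthalpy at ωB97M-V/def2-TZVP//B3LYP-D3(BJ)/def2-SVP in the gas phase.

The step to free energy gives a 24.0 kcal/mol barrier above the separated molecules, in free energy (harmonic, 1 atm) at ωB97M-V/def2-TZVP//B3LYP-D3(BJ)/def2-SVP in the gas phase. A different treatment of the soft vibrations brings a 24.2 kcal/mol barrier above the separated molecules, in free energy (low modes after Grimme, 1 atm) at ωB97M-V/def2-TZVP//B3LYP-D3(BJ)/def2-SVP in the gas phase. Changing the standard state gives a 22.1 kcal/mol barrier above the separated molecules, in free energy (harmonic, 1 M) at ωB97M-V/def2-TZVP//B3LYP-D3(BJ)/def2-SVP in the gas phase for the first treatment and a 22.3 kcal/mol barrier above the separated molecules, in free energy (low modes after Grimme, 1 M) at ωB97M-V/def2-TZVP//B3LYP-D3(BJ)/def2-SVP in the gas phase for the second.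

What happens if the structures stay put and only the method changes? In the calculation, one set of structures, the saddle point and the minima on both sides as optimised at B3LYP-D3(BJ)/def2-SVP, gives a barrier in electronic energy above the separated molecules in the gas phase of 10.6 kcal/mol at B3LYP-D3(BJ)/def2-SVP, 14.2 kcal/mol at B3LYP-D3(BJ)/def2-TZVP, 13.8 kcal/mol at ωB97X-D/def2-TZVP and 9.3 kcal/mol at ωB97M-V/def2-TZVP. Taken one at a time, from B3LYP-D3(BJ)/def2-SVP to B3LYP-D3(BJ)/def2-TZVP//B3LYP-D3(BJ)/def2-SVP the barrier, counted from the separated molecules, rises by 3.6 kcal/mol; both barriers are in electronic energy in the gas phase. Likewise, from B3LYP-D3(BJ)/def2-SVP to ωB97X-D/def2-TZVP//B3LYP-D3(BJ)/def2-SVP the barrier, counted from the separated molecules, rises by 3.2 kcal/mol; both barriers are in electronic energy in the gas phase.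

That leaves the far end of the path, the bicyclic product. The path shows a reaction energy of -14.2 kcal/mol between the minima at the two ends of the path, in electronic energy at B3LYP-D3(BJ)/def2-SVP in the gas phase. The step has a reaction energy of -22.6 kcal/mol between the minima at the two ends of the path, in electronic energy at ωB97M-V/def2-TZVP//B3LYP-D3(BJ)/def2-SVP in the gas phase.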